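`CO[C:5]1=[C:6](c2ccccn2)[CH2:3][N:8]=[N:1][CH2:7]1>>CO[C:5]([C:6](c1ccccn1)=[CH2:3])=[CH2:7].[N:8]#[N:1]`

`CO[C:5]1=[C:6]([Si](C)(C)C)[CH2:3][N:8]=[N:1][CH2:7]1>>CO[C:5]([C:6]([Si](C)(C)C)=[CH2:3])=[CH2:7].[N:8]#[N:1]`

Read from left to right, both reactions drawn here are of one class: each is a retro-Diels-Alder loss of dinitrogen from a 3,6-dihydropyridazine to a diene.

The two structures differ in one place, the group on C6. In the 2-pyridyl member, C6 carries a pyridine ring, bonded through the ring carbon next to the pyridine nitrogen; in the trimethylsilyl member, C6 carries a silicon atom that bears three methyl groups. Both reactants otherwise share one frame: a six-membered ring of C3, N8, N1, C7, C5 and C6, with four carbons and two nitrogens. N8 and N1 are joined by a double bond, as are C5 and C6. C3 and C7 are methylene carbons, and C5 bears a methoxy group. In both members, C3-N8 and C7-N1 break, and no bond forms between atoms that were apart. C3-C6 rises to a double bond, as does C5-C7. C6-C5 drops to a single bond, and N1-N8 rises to a triple bond. The changed group stands on C6, which is no end of a breaking bond but is bonded directly to C3, an atom that loses its bond to N8. The products are dinitrogen, made up of N8 and N1, and an open-chain diene with methylene ends at C3 and C7, carrying the methoxy group on C5 and the changed group on C6.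

Both kinds of energy are computed on one set of geometries, optimised at B3LYP-D3(BJ)/def2-SVP, with the harmonic frequencies from there; the two barriers have the same kind of zero: the reactant at its lowest located minimum; at 1.0 kcal/mol or less a gap counts as too close to call; the level and the medium stay the same throughout: B3LYP-D3(BJ)/def2-SVP, in the gas phase; a zero-point-corrected energy holds the electronic energy and the zero-point energy of the harmonic vibrations.

In electronic energy, the 2-pyridyl member has a barrier of 10.5 kcal/mol and the trimethylsilyl member one of 9.2 kcal/mol: the two lie 1.3 kcal/mol apart, and the trimethylsilyl member has the lower barrier.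

The 2-pyridyl member comes to a barrier of 8.8 kcal/mol in the zero-point-corrected energy, the trimethylsilyl member to one of 7.7 kcal/mol; the trimethylsilyl member's is the lower by 1.1 kcal/mol.

Going from electronic energy to the zero-point-corrected energy, the barrier of the 2-pyridyl member moves by -1.7 kcal/mol, that of the trimethylsilyl member by -1.5 kcal/mol; the gap, the trimethylsilyl member's barrier less the 2-pyridyl member's, goes from -1.3 kcal/mol to -1.1 kcal/mol: a move of 0.2 kcal/mol.

Taking the counted pairs of the class together, 315 pairs of 253 reactions, barriers move by 1.8 kcal/mol in the median, gaps by 0.1 kcal/mol, each taken without its sign; in eight of ten pairs the gap moves by 0.3 kcal/mol at most; 144 of the pairs have a gap that is called in electronic energy: in the zero-point-corrected energy the order is kept in 131 of these, turned round in none and too close to call in 13; this pair is one of those counted.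

Should a further pair of this class come up, carry the gap over from electronic energy to the zero-point-corrected energy unchanged and allow 0.3 kcal/mol, which covers eight cases of ten; the barriers themselves move at least twice as far: 1.8 kcal/mol in the median against 0.1 kcal/mol; these numbers leave aside how near the harmonic treatment comes to the truth.

For this pair the gap's move is 0.2 kcal/mol: within the 0.3 kcal/mol that covers eight cases of ten; the pair's order holds: the trimethylsilyl member has the lower barrier in electronic energy and in the zero-point-corrected energy.

How often such an estimate holds was counted on some computed cases of the class; for further cases it may hold less often.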